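All the substituents of note in this step sit on boron. In `FC(F)O[BH:2]OC(F)F`, B2 bears three groups: two difluoromethoxy groups, each bound through its oxygen atom, and the hydrogen H2. Each of those oxygen atoms links boron to a carbon that holds two fluorine atoms and one hydrogen, which places four fluorine atoms in the molecule, all of them on the carbons one oxygen removed from B2. The other partner, `[CH:1]#[CH:3]`, is plain acetylene: C1 and C3 are joined by a triple bond, and each carries one hydrogen. Those hydrogens are the sole groups on the two carbons, and the two ends of the alkyne are alike as drawn.

The reaction, with labels on the reacting atoms, runs `[CH:1]#[CH:3].FC(F)O[BH:2]OC(F)F>>FC(F)O[B:2](OC(F)F)[CH:1]=[CH2:3]`. As drawn, from left to right, this step is a hydroboration of an alkyne by a free monomeric borane, boron and hydrogen adding to one side over four centres.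

Reading across the arrow, two bonds form and one breaks. C1-B2 forms, joining boron to one alkyne carbon. C3-H2 forms at the other alkyne carbon. B2-H2 breaks, and H2 ends up on C3. C1-C3 is drawn triple on the left of the arrow and double on the right. The product, `FC(F)O[B:2](OC(F)F)[CH:1]=[CH2:3]`, is an alkene with boron on one of its carbons: C1 holds B2 and its original hydrogen, and C3 holds two hydrogens, its original one and the former H2. On both sides of the arrow B2 is bound to three atoms: the two oxygens plus a third atom, which is H2 in the borane and C1 in the product. Both difluoromethoxy groups come through the step as drawn on the left, with their oxygen atoms still on B2 and their fluorine atoms still on carbon. The reacting atoms are therefore four: C1, C3, B2 and H2, and all the change in the drawing lies among them.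

A bond's progress is the share made of its change in Wiberg bond order from end to end of the path; the energies, electronic, in the gas phase, at B3LYP-D3(BJ)/def2-SVP, count from the complex of the two partners. The barrier comes to 24.4 kcal/mol, the reaction energy to -50.1 kcal/mol. The saddle point has C1-B2 at 1.75 Å (bond order 0.58), C3-H2 at 1.77 Å (bond order 0.15) and B2-H2 at 1.25 Å (bond order 0.73). 31%: so far, on the mean, the three forming and breaking bonds have come at the saddle point; over 92 steps of the class, computed alike, the median is 28%, and the middle eight tenths run from 21% to 34%: this step lies inside that span. Up to a reaction energy of -48.9 kcal/mol, their median, these steps make up the more downhill half, with saddle points at a median of 26%; the other half at 29%: 3 points apart, the more downhill half the less far along, but step by step the tie is weak (a correlation of +0.27 between reaction energy and progress; under +0.50): in this class the two halves do not part clearly; this step is of the more downhill half. Three classes computed alike, in the order of their median reaction energies, each with that median and with the median of how far the bonds have come at its saddle points: this step's class, 92 steps: -48.9 kcal/mol, 28%; a 1,3-dipolar cycloaddition of a nitrone to a thiocarbonyl group, 32 steps: -15.2 kcal/mol, 34%; a 1,3-dipolar cycloaddition of nitrous oxide to an alkene, 79 steps: +0.9 kcal/mol, 42%. A next step of this step's class has 7 points to allow for around the class's median: eight of ten or more of its steps keep within that. At the more reliable ωB97M-V/def2-TZVP the median reaction energy for the 1,3-dipolar cycloaddition of nitrous oxide to an alkene would be about -5 kcal/mol in place of +0.9 kcal/mol, so over half of the steps counted for it are downhill, not uphill.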